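As drawn in `[O:3]=[C:2]=[CH2:1].[H]/N=C/[C:6](=O)[NH2:7]>>[H]/N=C/[C:6](=O)[CH2:1][C:2](=[O:3])[NH2:7]`, C1 is a methylene end, C2 carries O3 by a double bond, and C6 carries a carbonyl oxygen, the amino group N7 and an imine carbon. What changes in this step is this: a carbon-carbon bond forms, a carbon-nitrogen bond forms, a carbon-nitrogen bond breaks and a carbon-carbon double bond becomes a single bond; the class of this step holds steps that start from two molecules, taken from a public data set and computed anew, that share one pattern of such changes with it. The class takes in which changing bonds share an atom and leaves out all else in a structure; in size the members go up to 10 non-hydrogen atoms. One molecule is ketene, with C2 between C1 and O3 and double bonds to both. The other is a primary amide with C6 as its carbonyl carbon; the imine carbon on C6 bears one hydrogen and is doubly bonded to a nitrogen that also bears one hydrogen. C6-N7 breaks, and N7 is bonded to C2 through the new bond C2-N7. C1-C6 forms, a new carbon-carbon bond between the methylene end and the amide carbon of the starting molecule. C1-C2 drops to a single bond. At the saddle point, C1, C2, N7 and C6 form a ring of four atoms, and O3 lies outside it. In the product, C6 is a ketone carbon bearing its carbonyl oxygen, the imine carbon and C1, and C2 is an amide carbonyl carbon bearing O3, N7 and C1. One level throughout, B3LYP-D3(BJ)/def2-SVP, gas phase, geometries and harmonic frequencies included; in this class two molecules meet at the saddle point; each barrier is taken from the separated molecules. Zero-point energy is what a molecule's vibrations keep at absolute zero; a barrier takes in its change from starting point to saddle point. This step has an electronic barrier of 34.9 kcal/mol; with zero-point energy it stands at 37.4 kcal/mol: a correction of +2.5 kcal/mol. Over 210 counted steps of the class: a median correction of +1.1 kcal/mol, +0.3 kcal/mol to +1.9 kcal/mol for four in five; this step's correction lies over that range. An estimate for a further step of the class: its electronic barrier and 1.1 kcal/mol on top, give or take 0.8 kcal/mol; at least four counted steps in five bear that out. The rule's answer for this step is 36.0 kcal/mol, the calculated barrier 37.4 kcal/mol; they part by 1.4 kcal/mol: outside the margin.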